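`C[C:8](C)([CH2:5]C#N)[N+:1](=[O:3])[O-:7]`

One bond has to be made, H5-O7, and two have to be broken, H5-C5 and C8-N1, in `C[C:8](C)([CH2:5]C#N)[N+:1](=[O:3])[O-:7]>>C[C:8](C)=[CH:5]C#N.[N:1](=[O:3])[OH:7]`. The step drawn here, read from left to right, is a five-centre loss of nitrous acid from a nitroalkane. The reactant, `C[C:8](C)([CH2:5]C#N)[N+:1](=[O:3])[O-:7]`, is built around C8, which carries two methyl groups, the nitro nitrogen N1 and the methylene carbon C5. C5 bears the cyano group and two hydrogens, one of them H5. N1 bears O3 through a double bond and O7 through a single bond; N1 has the positive charge and O7 the negative one. O7 takes up H5 from C5. The alkene `C[C:8](C)=[CH:5]C#N` is new in its C5-C8 double bond, with two methyl groups on C8 and the cyano group and one hydrogen on C5. The other product, nitrous acid, `[O:3]=[N:1][OH:7]`, has the former H5 on O7, and N1 and O7 are neutral. Both barriers are electronic energies in the gas phase, counted from the reactant at its lowest located minimum, on geometries from B3LYP-D3(BJ)/def2-SVP. The barrier of this step: 37.9 kcal/mol at B3LYP/def2-SVP; 38.0 kcal/mol at B3LYP-D3(BJ)/def2-SVP; the move, +0.1 kcal/mol. The moves of 94 steps computed alike in its class have the median +0.4 kcal/mol; eight of ten of those steps lie between -0.3 kcal/mol and +1.1 kcal/mol: this step lies inside that span. In the median the class hardly moves, by +0.4 kcal/mol: what matters is the allowance; take the barrier at B3LYP/def2-SVP of a next step computed alike and add the median of its class; the barrier at B3LYP-D3(BJ)/def2-SVP should lie within 0.7 kcal/mol of that: eight of ten or more of the steps counted came within the allowance. Before anything is added, this step's two barriers stand 0.1 kcal/mol apart; the sum with the median, 38.3 kcal/mol, is 0.3 kcal/mol off, within the allowance; on this step the median added makes the miss larger, not smaller. This step does not belong to the 94 steps counted.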